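`[CH:3]#[N+:7][S-:4].CS[CH:6]=[CH2:1]>>CS[C@H:6]1[CH:3]=[N:7][S:4][CH2:1]1`

`Clc1ccc([C:3]#[N+:7][S-:4])cc1.CS[CH:6]=[CH2:1]>>CS[C@@H:6]1[C:3](c2ccc(Cl)cc2)=[N:7][S:4][CH2:1]1`

The two reactions shown share their class: either one, taken from left to right as drawn, is a 1,3-dipolar cycloaddition of a nitrile sulfide to an alkene.

Both left-hand sides hold the same alkene, whose C6 carries a methylsulfanyl group and whose C1 is the methylene end. The partner of this alkene is in each case a nitrile sulfide, an open chain of C3, N7 and S4 with a positive formal charge on N7 and a negative one on S4. The right-hand side of each reaction is one molecule without formal charges, built around a five-membered ring of three carbons, one nitrogen and one sulfur. That right-hand side has two bonds absent from the left-hand side: C3-C6 and S4-C1. No drawn bond is gone outright. C3-N7, a triple bond on the left-hand side, is a double bond on the right-hand side, and C6-C1 drops to a single bond. One group separates the two reactions: the substituent on C3. In the hydrogen member it is a hydrogen atom, in the 4-chlorophenyl member a 4-chlorophenyl group joined through a ring carbon. On both sides it sits directly on C3, an atom whose bonds change: at the carbon end of the nitrile sulfide on the left, and on the ring carbon double-bonded to N7 and joined to C6 on the right. The chlorine of the 4-chlorophenyl group stands further off, at the position of the benzene ring opposite that link.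

Neither the kind of energy nor the level changes: each number is an electronic reaction energy at B3LYP-D3(BJ)/def2-SVP; a difference of 1.0 kcal/mol or less is too close to call; above that, the lower reaction energy is the more negative or less positive one; the same structures, those optimised in the gas phase, are used in both media; either member's reaction energy is a difference between the separate, relaxed molecules of the two sides: right-hand side less left-hand side. The hydrogen member has a reaction energy of -46.0 kcal/mol in the gas phase, the 4-chlorophenyl member one of -44.7 kcal/mol: a difference of 1.3 kcal/mol, and the hydrogen member lies lower. In a conductor-like polarizable continuum model of toluene the reaction energy of the hydrogen member is -44.8 kcal/mol and that of the 4-chlorophenyl member -43.5 kcal/mol; the difference comes to 1.3 kcal/mol, and the lower value belongs to the hydrogen member. The 4-chlorophenyl member's reaction energy less the hydrogen member's equals the energy of an exchange on paper, in which the 4-chlorophenyl member's reaction runs forwards and the hydrogen member's backwards. As the medium changes, the hydrogen member's reaction energy shifts by +1.2 kcal/mol, the 4-chlorophenyl member's by +1.2 kcal/mol; the difference is +1.3 kcal/mol both times: unchanged to the tenth. For 1,131 pairs from 621 reactions of the class, the median shift of a reaction energy is 1.4 kcal/mol in size, the median change of a difference 0.4 kcal/mol; eight in ten differences change by 0.8 kcal/mol or less; for the 879 pairs that can be ranked in the gas phase, the ranking in the conductor-like model of toluene is the same in 854, reversed in 1 and too close to call in 24; that count includes this pair. For a pair of the class that was not counted, carry the difference in the gas phase over unchanged; eight times out of ten the difference in the conductor-like model of toluene lies within 0.8 kcal/mol of that; the ranking is kept in 854 of 879 ranked pairs; single reaction energies are shifted at least twice as much, 1.4 kcal/mol against 0.4 kcal/mol in the median; agreement between the two settings is counted; the accuracy of the continuum model is a separate matter. In this pair the difference is the same to the tenth at both settings, within the rule's 0.8 kcal/mol; the hydrogen member stays the lower member, in the gas phase and in the conductor-like model of toluene.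

How often such an estimate holds was counted on some computed cases of the class; for further cases it may hold less often.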